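`CC(C)(C)[N+:2]([B-:1](F)(F)[CH2:7][CH:3]=[CH2:4])=[CH2:9]>>CC(C)(C)[N:2]([B:1](F)F)[CH2:9][CH2:4][CH:3]=[CH2:7]`

`COC(=O)C[N+:2]([B-:1](F)(F)[CH2:7][CH:3]=[CH2:4])=[CH2:9]>>COC(=O)C[N:2]([B:1](F)F)[CH2:9][CH2:4][CH:3]=[CH2:7]`

The two reactions drawn here belong to one class: read from left to right, each is a transfer of the allyl group from boron to the imine carbon within the adduct of an allylborane with an imine, over a ring of six, giving an aminoborane.

What stays the same in both reactions is the whole reacting core. Boron B1 carries two fluorines and is bonded to the imine nitrogen N2, and N2 is doubly bonded to the methylene carbon C9. B1 also holds an allyl group: C7 is the methylene on boron, C3 is the middle carbon, and C4 is the alkene end, doubly bonded to C3. As drawn, B1 bears a formal minus charge and N2 a formal plus charge. In one drawn step, the new bond C4-C9 forms and C7-B1 breaks. C3-C7 rises to a double bond, while C4-C3 and N2-C9 each drop to a single bond. The ring of the transfer runs through B1, N2, C9, C4, C3 and C7. The one group that changes stands on N2: the tert-butyl member has a tert-butyl group there, and the (methoxycarbonyl)methyl member has a methylene carrying a methyl ester. N2 lies between B1 and C9, and the group sits directly on N2, outside the ring. Each product is an aminoborane: N2 carries the difluoroboryl group, the varied group and an open carbon chain running C9, C4, C3, C7, with its alkene between C3 and C7.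

For either member a barrier is the height above the reactant at its lowest located minimum; each structure is the one optimised at B3LYP-D3(BJ)/def2-SVP, whatever the level of its energy; no lower barrier is named where the two lie within 1.0 kcal/mol; the numbers compared are electronic energies in the gas phase.

The barriers at B3LYP-D3(BJ)/def2-SVP are 8.3 kcal/mol for the tert-butyl member and 4.4 kcal/mol for the (methoxycarbonyl)methyl member, a gap of 3.9 kcal/mol with the (methoxycarbonyl)methyl member as the lower.

At ωB97M-V/def2-TZVP the calculation gives 11.6 kcal/mol for the tert-butyl member and 7.1 kcal/mol for the (methoxycarbonyl)methyl member; between the two lies a gap of 4.5 kcal/mol, the (methoxycarbonyl)methyl member being the lower.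

The tert-butyl member's barrier moves by +3.3 kcal/mol from B3LYP-D3(BJ)/def2-SVP to ωB97M-V/def2-TZVP, the (methoxycarbonyl)methyl member's by +2.7 kcal/mol; the gap between the two, counted as the (methoxycarbonyl)methyl member's barrier less the tert-butyl member's, changes from -3.9 kcal/mol to -4.5 kcal/mol, by 0.6 kcal/mol.

Across 182 counted pairs of 134 reactions in this class, the sizes of the moves have these medians: 4.0 kcal/mol for a barrier, 0.5 kcal/mol for a gap; for eight of ten gaps the move is 0.9 kcal/mol or less; of the 117 pairs whose gap is called at B3LYP-D3(BJ)/def2-SVP, the order at ωB97M-V/def2-TZVP is the same in 112, the reverse in none and too close to call in 5; this pair is one of those counted.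

Where a further pair of the class comes in, take the gap at B3LYP-D3(BJ)/def2-SVP as the estimate of the gap at ωB97M-V/def2-TZVP, usually to within 0.9 kcal/mol; against a gap's 0.5 kcal/mol, a barrier's own median move is 4.0 kcal/mol: twice as much or more; how true either level is lies outside these numbers.

With 0.6 kcal/mol, the move of this pair's gap lies within the allowance of 0.9 kcal/mol; the pair's order holds: the (methoxycarbonyl)methyl member has the lower barrier at B3LYP-D3(BJ)/def2-SVP and at ωB97M-V/def2-TZVP.

How often such an estimate holds was counted on some computed cases of the class; for further cases it may hold less often.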